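Which bonds have to be made and which have to be broken in `[CH:8]#[N+:1][S-:3].CO[C:5]#[CH:9]>>CO[c:5]1[s:3][n:1][cH:8][cH:9]1`? Read the labels and you find two new bonds: C8-C9 forms and S3-C5 forms. Nothing breaks outright. And what about the triple bonds as drawn? C8-N1 is a triple bond in `C#[N+][S-]`, and C9-C5 is a triple bond in `C#COC`. In the product `COc1ccns1` each of these atom pairs is still bonded, now as a pair of neighbours in a ring.

Take the partners one at a time. In `[CH:8]#[N+:1][S-:3]` you have a chain of three heavy atoms, C8, N1 and S3, with a formal plus charge on N1 and a formal minus charge on S3; C8 carries one hydrogen. In `[CH:9]#[C:5]OC` you have two carbons, C9 with one hydrogen and C5 with the methoxy group.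

Which end meets which? The product tells you: S3 is joined to C5, the carbon with the methoxy group, and C8 is joined to C9, the carbon with the hydrogen. Now walk round the ring as drawn: S3, N1, C8, C9, C5 and back to S3. That makes five ring atoms, with the methoxy group on C5 and one hydrogen each on C8 and C9.

You can also check the atom count. Every atom of the two partners reappears in the product, so the ring forms by addition alone and nothing leaves. The reaction as drawn is one step, with one saddle point between the complex of the two partners and the ring. How high is that saddle point?

No structure was relaxed in a solvent: each number there rests on single points at the gas-phase geometries and is set against the gas phase; energies are electronic, at B3LYP-D3(BJ)/def2-SVP, the barrier counted from the complex of the two partners; 0.5 kcal/mol or less counts as about the same. The calculation gives a barrier of 14.0 kcal/mol in the gas phase. In acetonitrile the conductor-like model lowers the barrier by 1.0 kcal/mol and SMD lowers it by 1.1 kcal/mol. In toluene the conductor-like model lowers the barrier by 0.4 kcal/mol and SMD lowers it by 0.3 kcal/mol: both count as about the same as in the gas phase. In the conductor-like model the barrier comes out 0.6 kcal/mol lower in acetonitrile than in toluene. Charges are IAO charges. The labelled atoms are, as drawn, the carbon C8, the nitrogen N1 and the sulfur S3 of one partner and the two alkyne carbons C5 and C9 of the other, with C8-C9 and S3-C5 forming while C8-N1 and C9-C5 pass from triple bonds to ring bonds. Signs aside, the labelled atoms bear about as much charge at the transition state as at the reactant end of the path. In every 100 steps computed alike whose labelled atoms bear about as much charge, signs aside, at the transition state, acetonitrile in the conductor-like model lowers the barrier in 54, raises it in 13 and leaves it about the same in 33: this step belongs to the 54 with the lower barrier; in SMD acetonitrile lowers this step's barrier.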